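Notes to self, structures first: `CC(C)(C)[C:2]1=[C:5](C#N)[C@@H:4]2O[C@H:6]1[CH:7]=[CH:9]2>>CC(C)(C)[C:2]#[C:5]C#N.o1[cH:4][cH:9][cH:7][cH:6]1`. On the left, C2 carries a tert-butyl group and C5 carries a cyano group; C2 and C5 share a double bond, C5 is joined to C4, and C2 is joined to C6. C4 and C6 are the bridgeheads, each with one hydrogen and the bridging oxygen. The step drawn here, read from left to right, is a retro-Diels-Alder loss of an alkyne from a 7-oxanorbornadiene to a furan. The reactant is a bicyclic ether: one oxygen bridges a six-membered carbon ring that holds two carbon-carbon double bonds. The other double bond is C9-C7, with C9 joined to C4 and C7 joined to C6. The product side holds two molecules. One is an alkyne with the tert-butyl group at one end of its carbon-carbon triple bond and the cyano group at the other end. The other is furan, a five-membered ring with one oxygen. Its carbons run C4, C9, C7, C6, with C4 and C6 next to the oxygen. Two bonds break: C4-C5 breaks and C6-C2 breaks. No bond forms between atoms that were apart. C2-C5 rises to a triple bond. C4-C9 rises to a double bond, and C7-C6 rises to a double bond. C9-C7 drops to a single bond. C4 and C6 are drawn as stereocentres on the left and carry no stereo mark in furan. One set of geometries, optimised at B3LYP-D3(BJ)/def2-SVP, serves both levels; the comparison is of electronic energies in the gas phase; a reaction energy is the difference between the separate, relaxed molecules of the two sides. From B3LYP-D3(BJ)/def2-SVP to B3LYP-D3(BJ)/def2-TZVP this step's reaction energy goes from 11.4 kcal/mol to 7.3 kcal/mol; that is a shift of -4.1 kcal/mol. Over 242 counted steps of this class, the shift has a median of -4.5 kcal/mol, eight of ten from -6.1 kcal/mol to -3.8 kcal/mol; this step, one of those counted, lies inside that span. Given a further step of the class, the reaction energy at B3LYP-D3(BJ)/def2-TZVP is estimated as the one at B3LYP-D3(BJ)/def2-SVP less 4.5 kcal/mol, with a margin of 1.6 kcal/mol, as far as that span reaches from the median; it is the shift's spread that the margin measures: how near either level comes to the true value is another matter. On this step: 11.4 kcal/mol less 4.5 kcal/mol gives 6.9 kcal/mol; the calculation at B3LYP-D3(BJ)/def2-TZVP has 7.3 kcal/mol, a gap of 0.4 kcal/mol, inside the margin. B3LYP-D3(BJ)/def2-TZVP puts this step's reaction energy too low: on the same geometries ωB97M-V/def2-TZVP gives +16.0 kcal/mol.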